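`C[C:9](C)=[C:6]=O.CC(=O)N(C)[C:4]#[C:3]C(F)(F)F`

I need two new bonds, C9-C3 and C6-C4, and this is the step that asks for them: `C[C:9](C)=[C:6]=O.CC(=O)N(C)[C:4]#[C:3]C(F)(F)F>>CC(=O)N(C)[C:4]1=[C:3](C(F)(F)F)[C:9](C)(C)[C:6]1=O`. C9-C6 drops to a single bond. C4-C3, drawn triple in the alkyne, is drawn double in the product. I read off the substituents and commit to them. C9 carries two methyl groups, and C6 carries the oxygen. C4 carries the nitrogen with its acetyl and methyl groups, and C3 carries the trifluoromethyl group. C9 ends up bonded to C3 and to C6, and C6 is also bonded to C4. The product holds a four-membered ring. As drawn, from left to right, this step is a [2+2] cycloaddition of a ketene with an alkyne to a cyclobutenone.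

Now I pin down the structures. The saddle point and the minima on both sides were optimised at B3LYP-D3(BJ)/def2-SVP in gas phase. Every other level here is a single point on those geometries. Three questions are open. How high is the barrier at each level? What is the reaction energy at each level? How far does each barrier stand from the one at the level of the geometry?

Unless something else is named, barriers are counted from the separated molecules and given in electronic energy, in the gas phase, at B3LYP-D3(BJ)/def2-SVP. I begin with a barrier of 20.0 kcal/mol at B3LYP-D3(BJ)/def2-SVP in the gas phase, in electronic energy, above the separated molecules, the value for the structures as optimised. I keep the method and change the basis set, and the calculation now has a barrier of 24.4 kcal/mol at B3LYP-D3(BJ)/def2-TZVP//B3LYP-D3(BJ)/def2-SVP in the gas phase, in electronic energy, above the separated molecules. Then I change the method, and the saddle point carries a barrier of 23.8 kcal/mol at M06-2X/6-31G(d)//B3LYP-D3(BJ)/def2-SVP in the gas phase, in electronic energy, above the separated molecules. The second basis set of that method brings a barrier of 28.0 kcal/mol at M06-2X/def2-TZVP//B3LYP-D3(BJ)/def2-SVP in the gas phase, in electronic energy, above the separated molecules. Two levels remain, and I take them one at a time. One of them brings a barrier of 26.6 kcal/mol at ωB97M-V/def2-TZVP//B3LYP-D3(BJ)/def2-SVP in the gas phase, in electronic energy, above the separated molecules. The other brings a barrier of 24.1 kcal/mol at ωB97X-D/def2-SVP//B3LYP-D3(BJ)/def2-SVP in the gas phase, in electronic energy, above the separated molecules.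

Now the product side, level by level, in the same sequence. I begin with a -53.8 kcal/mol reaction energy at B3LYP-D3(BJ)/def2-SVP in the gas phase, in electronic energy, between the separate, relaxed molecules of the two sides. Then comes a -44.0 kcal/mol reaction energy at B3LYP-D3(BJ)/def2-TZVP//B3LYP-D3(BJ)/def2-SVP in the gas phase, in electronic energy, between the separate, relaxed molecules of the two sides. The next method brings a -55.7 kcal/mol reaction energy at M06-2X/6-31G(d)//B3LYP-D3(BJ)/def2-SVP in the gas phase, in electronic energy, between the separate, relaxed molecules of the two sides, and its second basis set brings a -46.6 kcal/mol reaction energy at M06-2X/def2-TZVP//B3LYP-D3(BJ)/def2-SVP in the gas phase, in electronic energy, between the separate, relaxed molecules of the two sides. The remaining two levels give a -51.2 kcal/mol reaction energy at ωB97M-V/def2-TZVP//B3LYP-D3(BJ)/def2-SVP in the gas phase, in electronic energy, between the separate, relaxed molecules of the two sides and a -59.8 kcal/mol reaction energy at ωB97X-D/def2-SVP//B3LYP-D3(BJ)/def2-SVP in the gas phase, in electronic energy, between the separate, relaxed molecules of the two sides.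

That leaves the third question, and I go through the barriers once again in that sequence. Going from B3LYP-D3(BJ)/def2-SVP to B3LYP-D3(BJ)/def2-TZVP//B3LYP-D3(BJ)/def2-SVP, in electronic energy in the gas phase, raises the barrier, counted from the separated molecules, by 4.4 kcal/mol. For the next level, going from B3LYP-D3(BJ)/def2-SVP to M06-2X/6-31G(d)//B3LYP-D3(BJ)/def2-SVP, in electronic energy in the gas phase, raises the barrier, counted from the separated molecules, by 3.8 kcal/mol. With the second basis set of that method, going from B3LYP-D3(BJ)/def2-SVP to M06-2X/def2-TZVP//B3LYP-D3(BJ)/def2-SVP, in electronic energy in the gas phase, raises the barrier, counted from the separated molecules, by 8.0 kcal/mol. I turn to the next name: going from B3LYP-D3(BJ)/def2-SVP to ωB97M-V/def2-TZVP//B3LYP-D3(BJ)/def2-SVP, in electronic energy in the gas phase, raises the barrier, counted from the separated molecules, by 6.6 kcal/mol. One level is left: going from B3LYP-D3(BJ)/def2-SVP to ωB97X-D/def2-SVP//B3LYP-D3(BJ)/def2-SVP, in electronic energy in the gas phase, raises the barrier, counted from the separated molecules, by 4.1 kcal/mol.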